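Trust the labels and nothing else, and begin with what is drawn at the reactant end of the path, where the two reactants stand apart: `C/[N+:9]([CH2-:2])=[CH:8]\c1ccc(F)cc1.FC(F)[C:1]#[CH:3]>>C[N:9]1[CH2:2][C:1](C(F)F)=[CH:3][C@H:8]1c1ccc(F)cc1`. As drawn, from left to right, this step is a 1,3-dipolar cycloaddition of an azomethine ylide to an alkyne.

On the left stands `[CH2-:2]/[N+:9](C)=[CH:8]/c1ccc(F)cc1`. Its chain of three atoms runs from the methylene end C2 through N9 to C8. The formal negative charge is drawn on C2 and the formal positive charge on N9, which also carries a methyl group. C8 carries one hydrogen and the fluorophenyl group, and it is joined to N9 by a double bond. On the right stands `[CH:3]#[C:1]C(F)F`, an alkyne: C1 and C3 are joined by a triple bond, C3 bears a hydrogen, and C1 bears the difluoromethyl group.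

Now read the drawing for what has to change. Two bonds form, C8-C3 and C2-C1. In the drawn product `C[N:9]1[CH2:2][C:1](C(F)F)=[CH:3][C@H:8]1c1ccc(F)cc1`, these two bonds close a five-membered ring of N9, C2, C1, C3 and C8. The triple bond between C1 and C3 is drawn there as a double bond inside the ring, C8-N9 drops to a single bond, and the formal charges are gone. The drawing stops there; what lies between the two ends belongs to the calculation.

Throughout, by bond order is meant the Wiberg bond order in the IAO basis. From here on, unless the sentence names something else, read every energy as electronic energy at B3LYP-D3(BJ)/def2-SVP in the gas phase and every barrier as measured from the complex of the two partners. Along the path the bonds change in one stage.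

Where does the transition state lie? 21% of the stretch of the path in which the bonds change lies before the transition state. How high does it stand? The calculation gives a 1.9 kcal/mol barrier at B3LYP-D3(BJ)/def2-SVP in the gas phase, in electronic energy, above the complex of the two partners, and beside it a 1.4 kcal/mol barrier at ωB97M-V/def2-TZVP//B3LYP-D3(BJ)/def2-SVP in the gas phase, in electronic energy, above the complex of the two partners.

How far have the forming bonds C8-C3 and C2-C1 come at that saddle point? The two forming bonds have made 15% of their change in bond order at the transition state, on average: by that measure (under 40% early, over 60% late) it is early; where it lies on the way, in per cent of the stretch, is another measure.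

Take the two pairs of atoms, C8 with C3 and C2 with C1: how many ångström separate each pair, and what bond order does each carry? Once 25% of the stretch of the path in which the bonds change lies behind, the electronic energy at B3LYP-D3(BJ)/def2-SVP in the gas phase has come to 1.8 kcal/mol above the complex of the two partners; C8-C3 measures 2.49 Å (bond order 0.20), C2-C1 measures 2.48 Å (0.20).

And towards the other side of the stretch, what do C8-C3 and C2-C1 measure, and what bond order does each carry? Once 98% of that stretch lies behind, the energy has come to -57.4 kcal/mol; C8-C3 measures 1.60 Å (bond order 0.95), C2-C1 measures 1.55 Å (0.96).

The path goes on beyond the point at 98% of that stretch: the energy there is still 21.8 kcal/mol above the minimum at the product end of the path. The calculation assigns the step a -79.2 kcal/mol reaction energy at B3LYP-D3(BJ)/def2-SVP in the gas phase, in electronic energy, between the minima at the two ends of the path.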